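`C[C:7]1=[CH:9]C[CH:6]=[CH:8]1.N#C[C:3]#[CH:1]>>C[C:7]1=[CH:8][C@@H:6]2C[C@H:9]1[C:3](C#N)=[CH:1]2`

`Cl[C:7]1=[CH:9]C[CH:6]=[CH:8]1.N#C[C:3]#[CH:1]>>N#C[C:3]1=[CH:1][C@H:6]2C[C@@H:9]1[C:7](Cl)=[CH:8]2`

The two reactions drawn here belong to one class: read from left to right, each is a Diels-Alder reaction with an alkyne as the dienophile.

One group separates the two drawings: the methyl member carries a methyl group on C7 of its ring, and the chloro member carries a chlorine atom on that same carbon. Everything else is shared. Each ring is a cyclopentadiene: five carbons, with double bonds C9-C7 and C8-C6 joined through the single bond C7-C8, and one unlabelled methylene carbon linking C6 and C9. The partner in both members is an alkyne with its triple bond at C3-C1; C3 bears a cyano group and C1 a hydrogen. In both members C9-C3 forms and C6-C1 forms, so the ends of the diene, C9 and C6, take up the two alkyne carbons. No bond breaks outright: C9-C7 and C8-C6 drop to single bonds, C7-C8 rises to a double bond, and the triple bond C3-C1 becomes a double bond. C7 takes on no new partner; the changed group sits next to C9, an atom that gains a bond. Each product is a norbornadiene: C6 and C9 are the bridgeheads, linked by the methylene carbon and by the double bonds C7-C8 and C3-C1. The cyano group stays on C3 and the changed group on C7, both carbons attached to C9.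

The geometries come from the gas phase for both media; the numbers compared are electronic energies at B3LYP-D3(BJ)/def2-SVP; at 1.0 kcal/mol or less a gap counts as too close to call; a barrier means, for both members, the height above the separated molecules.

The methyl member comes to a barrier of 10.1 kcal/mol in the gas phase, the chloro member to one of 11.3 kcal/mol; between the two lies a gap of 1.2 kcal/mol, the methyl member being the lower.

In a conductor-like polarizable continuum model of acetonitrile the calculation gives 9.4 kcal/mol for the methyl member and 10.5 kcal/mol for the chloro member; between the two lies a gap of 1.1 kcal/mol, the methyl member being the lower.

The change from the gas phase to the conductor-like model of acetonitrile moves the methyl member's barrier by -0.7 kcal/mol and the chloro member's by -0.8 kcal/mol; the gap between the two, counted as the chloro member's barrier less the methyl member's, changes from +1.2 kcal/mol to +1.1 kcal/mol, by 0.1 kcal/mol.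

Over 61 counted pairs, made of 81 reactions of this class, barriers move by 1.3 kcal/mol in the median, gaps by 0.5 kcal/mol, each taken without its sign; in eight of ten pairs the gap moves by 0.9 kcal/mol at most; of the 39 pairs whose gap is called in the gas phase, the order is kept in the conductor-like model of acetonitrile by 37, turned round by none and too close to call for 2; the count holds this pair too.

With a further pair of the class in view, the gap in the gas phase carries over to the conductor-like model of acetonitrile as it is, within 0.9 kcal/mol in eight cases of ten; a single barrier is another matter: its median move, 1.3 kcal/mol, is at least twice the gap's, 0.5 kcal/mol; these numbers are on the change of medium alone, not on how true the continuum model is.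

With 0.1 kcal/mol, the move of this pair's gap lies within the 0.9 kcal/mol that eight of ten keep; the methyl member has the lower barrier in the gas phase and in the conductor-like model of acetonitrile alike: the order holds.

How often such an estimate holds was counted on some computed cases of the class; for further cases it may hold less often.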